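In `C[C:9](=[O:4])[C@@H:7](c1ccco1)[SiH3:6]` the atom C7 carries four groups: a silyl group, a furan ring, a hydrogen and the carbonyl carbon C9. C9 holds a methyl group and the oxygen O4, drawn with a double bond. The silicon Si6 stands on C7 and the oxygen O4 stands on C9, and C7 and C9 are bonded to each other. In `C[C:9](=[O:4])[C@H:7](c1ccco1)[SiH3:6]` the same atoms are joined in the same way.

What has to change in these structures? One path is drawn as `C[C:9](=[O:4])[C@@H:7](c1ccco1)[SiH3:6]>>C/[C:9]([O:4][SiH3:6])=[CH:7]\c1ccco1`, the other as `C[C:9](=[O:4])[C@H:7](c1ccco1)[SiH3:6]>>C/[C:9]([O:4][SiH3:6])=[CH:7]/c1ccco1`. The two reactant drawings are mirror images, but either enantiomer can take either path. On both, Si6-O4 forms and Si6-C7 breaks. C7-C9 rises to a double bond, and C9-O4 drops to a single bond. Si6 carries three hydrogens on both sides of the arrow, and the furan ring stays as drawn.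

Where, then, is the fork? The bonds that change carry the same labels on both paths, and the difference lies in the new double bond. C7 ends up with the furan ring and a hydrogen, while C9 ends up with the methyl group and O4. E and Z name the two arrangements about C7-C9: one path ends at the E-alkene `C/C(=C\c1ccco1)O[SiH3]`, the other at the Z-alkene `C/C(=C/c1ccco1)O[SiH3]`. Two questions are open. Which path has the lower barrier, and by how much? And what do the two transition states share, and in what do they differ?

The barriers come first, and with them the convention for every energy in this text: energies are given in electronic energy at ωB97M-V/def2-TZVP//B3LYP-D3(BJ)/def2-SVP in the gas phase, unless something else is named, and a barrier is counted from the reactant at its lowest located minimum. In the calculation, from the Z-alkene path to the E-alkene path the barrier in electronic energy above the reactant at its lowest located minimum at ωB97M-V/def2-TZVP//B3LYP-D3(BJ)/def2-SVP in the gas phase goes down by 6.0 kcal/mol, from 29.8 kcal/mol to 23.8 kcal/mol. On these two barriers, the E-alkene path is favoured over the Z-alkene path, of the paths computed.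

How do the two products compare? Here the calculation finds that the reaction energy in electronic energy between the separate, relaxed molecules of the two sides at ωB97M-V/def2-TZVP//B3LYP-D3(BJ)/def2-SVP in the gas phase on the Z-alkene path, -10.6 kcal/mol, and that on the E-alkene path, -10.2 kcal/mol, are about the same.

Now the transition states themselves. For what comes next, by bond order is meant the Wiberg bond order in the IAO basis, by charge the IAO charge, at B3LYP-D3(BJ)/def2-SVP. Where does each one stand along its path? The computed answer is that the transition state is central in both paths.

How do the two changing bonds at silicon stand relative to each other on each path? On this question, Si6-C7 and Si6-O4 are about equally far along at the E-alkene transition state, and Si6-C7 and Si6-O4 are about equally far along at the Z-alkene transition state. Set side by side, the two paths are about the same in the share of its change in bond order that Si6-O4 has made, the share of its change in bond order that Si6-C7 has made and the charge on Si6, all at the transition state.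

What remains are the two atoms between which silicon moves. Start with the oxygen that receives it: the charge on O4 at the Z-alkene transition state, -0.44 e, is more positive than that at the E-alkene transition state, -0.48 e. At the carbon that silicon leaves, the calculation has a charge of -0.40 e on C7 at the Z-alkene transition state beside a charge of -0.38 e on C7 at the E-alkene transition state.

One last question: how do the two barriers compare at the level of the geometries? There, the barrier in electronic energy above the reactant at its lowest located minimum at B3LYP-D3(BJ)/def2-SVP in the gas phase on the Z-alkene path, 32.5 kcal/mol, is higher than that on the E-alkene path, 26.2 kcal/mol.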